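How high is the barrier to turning this amide about its carbon-nitrogen bond? Look first at the drawing: `n1c(s[c:2]([NH:1][C:5]([C:3]2[C@H](c3c(cccc3)Cl)N=C(NC=2C)Nc2nc3c(o2)cccc3)=[O:6])n1)C`. The moving bond is C5-N1. The carbonyl carbon C5 carries O6 and joins C3, an alkene carbon of a six-membered ring, while N1 carries H1 and, through C2, a thiadiazole ring with a methyl group. What happens here is a turn around the bond from carbon to nitrogen in an N-aryl amide. The six-membered ring also holds a chlorophenyl group on the carbon next to C3 and a benzoxazole group through a bridging nitrogen. Behind geometries and energies stands OrbMol v2, a neural network potential. A forecast came first, from the drawing alone.

The forecaster began with the starting arrangement, where C2 lay on the oxygen side, the usual place for a secondary amide, with the thiadiazole able to lie flat, its sulfur touching O6, and H1 pointing toward C3. The barrier, the forecaster reasoned, ought to sit below that of a simple amide, as the nitrogen lone pair was already shared with the electron-poor ring and the carbonyl was also fed by the electron-rich alkene at C3. Against this, twisting gave up the sulfur-oxygen contact and the ring conjugation, from a well-stabilised start. The end form looked clearly uphill to the forecaster, as it pushed the thiadiazole beside the fully substituted C3 and forced either the ring or the carbonyl to turn, with perhaps some compensation from a new contact. At the transition state the forecaster pictured N1 going pyramidal, with amide resonance gone, some ring conjugation kept and the axis stretched.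

Now the calculation, energies first. C2 and H1 trade places: C2 is on the side of O6 in the starting form, H1 in the final form. The zero is the first minimum, with gas-phase electronic energy. The path crosses a saddle point 15.9 kcal/mol above the start. The path was traced from a single starting conformer. The guess for the barrier, 14.0 kcal/mol, turned out 1.9 kcal/mol too low. Counted from the start, the final form is 5.3 kcal/mol higher. For the end minus the start the forecast came to 5.0 kcal/mol, 0.3 kcal/mol too low. That leaves 10.6 kcal/mol for the reverse step. The potential approximates ωB97M-V/def2-TZVPD.

Then the geometry, starting at the axis itself. C5-N1 moves from 1.38 Å through 1.46 Å at the top of the barrier to 1.39 Å. On the axis at the transition state the forecaster said 1.44 Å, which is 0.02 Å too short. Each torsion below follows one substituent of N1 against O6. The torsion O6-C5-N1-H1 is about -170° in the starting form, 89° at the top of the barrier and about 5° in the final form. The torsion angle O6-C5-N1-C2 is about 0° in the starting form, -57° at the top of the barrier and about 155° in the final form. The angle sum at N1 reads about 350° at the top of the barrier, against 359° in the starting form and 354° in the final form. C5-C3 is 1.48 Å in the starting form, 1.46 Å at the top of the barrier and 1.49 Å in the final form, and in the starting form C5-O6 is 1.22 Å, at the top of the barrier 1.21 Å, in the final form 1.21 Å. The group joined through C3-C5 turns as well. N1-C2 turns as well on the way. Only one of the two paths over the top was followed.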